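`C[Si:3](C)(C)[N:9]1C[C@H](CC#N)[C:2]1=[O:4]`

The bonds at stake are Si3-O4 and Si3-N9, in `C[Si:3](C)(C)[N:9]1C[C@H](CC#N)[C:2]1=[O:4]>>C[Si:3](C)(C)[O:4][C:2]1=[N:9]C[C@@H]1CC#N`. The step drawn here, read from left to right, is a 1,3-shift of a silyl group from nitrogen to oxygen.

The reactant is a four-membered lactam: the ring runs from N9 through a methylene carbon and a methine carbon to C2, and back to N9. N9 is the ring nitrogen, with three bonds: to the ring methylene carbon, to C2 and to Si3. C2 is the carbonyl carbon, double-bonded to O4 and single-bonded to N9 and to the methine carbon. Si3 bears three methyl groups: a trimethylsilyl group on N9. The methine carbon is the one stereocentre of the molecule and carries a cyanomethyl arm, a methylene carbon ending in a cyano group. O4 is terminal, bonded to C2 alone. Si3 and O4 stand at the two ends of the chain Si3, N9, C2, O4.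

Four bonds change. Si3-N9 breaks and Si3-O4 forms, so the silicon moves to the oxygen end of that chain. N9-C2 rises to a double bond and C2-O4 drops to a single bond. What is new in the product is a ring double bond between C2 and N9, a trimethylsilyloxy group on C2, and a nitrogen that bears ring bonds alone. The ring stays four-membered, with the same four atoms. The ring methylene carbon, the methine carbon and the cyanomethyl arm keep all their bonds.

Both barriers are electronic energies in the gas phase, counted from the reactant at its lowest located minimum, on geometries from B3LYP-D3(BJ)/def2-SVP. At B3LYP-D3(BJ)/def2-SVP this step's barrier is 39.8 kcal/mol, at ωB97M-V/def2-TZVP 36.0 kcal/mol: a move by -3.8 kcal/mol. In its class, 92 steps computed alike, the same change comes to -2.1 kcal/mol in the median and to between -3.6 kcal/mol and -1.5 kcal/mol in eight of ten: this step lies under the lower end of that span. What to allow for on a next step of this class computed alike: 1.5 kcal/mol around the barrier at B3LYP-D3(BJ)/def2-SVP with the class's median added, as in eight of ten or more of these steps. For this step the sum is 37.7 kcal/mol and the barrier at ωB97M-V/def2-TZVP 36.0 kcal/mol: 1.7 kcal/mol apart, outside the allowance; with nothing added the two barriers lie 3.8 kcal/mol apart; this step is itself among the 92 steps counted.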